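What happens to the bonds in `C=[CH:5][CH:6](C)/[C:1](N)=[N:4]/N>>C=[CH:5][N:4](N)/[C:1](N)=[CH:6]\C`, and how high is the barrier of this step? C5-N4 has to form and C6-C5 has to break. Its class: steps of two public data sets, computed anew, in which bonds between the same elements form, break and change their order in the same pattern.

The reactant is a single open-chain molecule with no ring and no formal charge, and the step is a rearrangement within it. A vinyl group sits on C6, and C5 is the inner carbon of that group, the one that carries the bond to C6. The double bond from C5 to its terminal methylene carbon is drawn the same on both sides of the reaction. Besides the vinyl group, C6 bears a methyl group and one hydrogen, and it is bonded to C1. C1 bears an amino group and is joined by a double bond to N4. N4 bears a second amino group through a nitrogen-nitrogen single bond and carries no hydrogen of its own.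

The vinyl group changes its point of attachment from C6 to N4, through C5, and no hydrogen changes its atom. Two further bonds change their order: C6-C1 rises to a double bond and C1-N4 drops to a single bond. At the saddle point the reacting atoms C5, C6, C1 and N4 form a ring of four atoms. The product is again open-chain and uncharged: N4 now bears the vinyl group, its amino group and C1, while the new double bond joins C1 to C6, which keeps its methyl group and its hydrogen.

Electronic energies in the gas phase, barriers from the minimum at the reactant end of the path; both levels on geometries from B3LYP-D3(BJ)/def2-SVP. This step's barrier reads 62.4 kcal/mol at B3LYP/def2-SVP and 62.4 kcal/mol at B3LYP-D3(BJ)/def2-SVP, a move by 0.0 kcal/mol. The 282 steps of its class computed alike show -0.1 kcal/mol in the median for that change, eight of ten between -0.8 kcal/mol and +0.5 kcal/mol: this step lies inside that span. A small median move, -0.1 kcal/mol: what counts on a next step of this class computed alike is the allowance, 0.7 kcal/mol around the barrier at B3LYP/def2-SVP with the median added: it held in eight of ten or more of these steps. For this step too the sum came within the allowance: 62.3 kcal/mol, 0.1 kcal/mol from its barrier at B3LYP-D3(BJ)/def2-SVP; with nothing added the two barriers lie 0.0 kcal/mol apart; this step is one of the 282 steps counted.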